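Look at these two drawings with me: `C[C@@H:11]1O[CH2:4]1.O[OH:12]>>C[CH2:11]O[CH2:4][O:12]O` and `C=[CH:1][O:7]C.C[C:2]#[N:8]>>C=[CH:1]/[N:8]=[C:2](/C)[O:7]C`. We will call them the first reaction and the second reaction, in that order, and each keeps its own labels.

What goes in on the left of the first reaction? An epoxide and hydrogen peroxide. The epoxide is a ring of three atoms: C11, C4 and one oxygen that bridges them. C11 carries a methyl group and is drawn as a stereocentre, and C4 is the methylene end of the ring. The partner is a chain of two oxygens with a hydrogen on each, and the label picks out O12, whose hydrogen we will call H12.

Now follow the named atoms. C11-C4 breaks: that is the carbon-carbon bond of the ring, and both carbon-oxygen bonds of the ring stay in place. Notice where the ring oxygen ends up: it is bonded to C11 and C4 on the left, and it is bonded to both of them on the right. O12-H12 breaks as well. C11-H12 forms, so H12 moves from oxygen to carbon. C4-O12 forms, and the oxygen-oxygen bond of the peroxide stays whole. Two bonds form and two break, and C11, C4, O12 and H12 are the ring of four reacting atoms at the saddle point.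

Read the right side from the methyl group onward. C11, now bearing the former H12, makes an ethyl group with that methyl group, and it is no longer a stereocentre. The former ring oxygen links the ethyl group to C4. C4 carries O12, and O12 is bonded to the second peroxide oxygen, which still bears its hydrogen. What is there at the end that was not there at the start is an open chain with a hydroperoxide end, and the ring is gone. On the left, the hydrogens of the epoxide sit on carbon and those of the peroxide sit on oxygen, H12 among them.

All barriers here stand at ωB97M-V/def2-TZVP on geometries from B3LYP-D3(BJ)/def2-SVP in the gas phase; each barrier is counted from the separated molecules. Zero-point and thermal terms come from a frequency calculation at B3LYP-D3(BJ)/def2-SVP, at 298.15 K. The barrier of the first reaction, kind by kind, in kcal/mol: 71.1 (electronic energy), 68.1 (with zero-point energy), 67.8 (enthalpy), 78.0 (free energy, harmonic, 1 atm), 76.4 (free energy, low modes after Grimme, 1 M).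

Turn to the second reaction. What goes in here? Methyl vinyl ether and acetonitrile. In the ether, O7 joins a methyl group to C1, and C1 is the vinyl carbon that bears the oxygen. In the acetonitrile, C2 carries a methyl group and a triple bond to N8. The hydrogens of both molecules all sit on carbon, on the methyl groups and the vinyl group, and none of them bears a label.

C1-O7 breaks, which takes the methoxy group off the vinyl group. C2-O7 forms, which puts the same methoxy group on the nitrile carbon. C1-N8 forms, which puts the vinyl group on the nitrogen. C2-N8 is drawn triple on the left and double on the right. Here C1, O7, C2 and N8 are the ring of four reacting atoms at the saddle point. Notice that C2 holds on to its methyl group throughout, and that the carbon-carbon double bond of the vinyl group stands on both sides of the arrow. What is there at the end that was not there at the start is a vinyl group on nitrogen and a methoxy group on the carbon of a carbon-nitrogen double bond. Every hydrogen sits on the same carbon at the end as at the start.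

The second reaction's barrier in kcal/mol: electronic energy 75.5; with zero-point energy 74.8; enthalpy 74.4; free energy (harmonic, 1 atm) 85.6; free energy (low modes after Grimme, 1 M) 83.8. From 1 atm to 1 M both free-energy barriers fall by 1.9 kcal/mol at 298.15 K (RT ln 24.46): in each reaction two molecules become one saddle point. The low modes' treatment after Grimme moves the first reaction's barrier by +0.3 and the second's by +0.1 kcal/mol in the last step, apart from the standard state.

Now set the two drawings beside each other. Each has a ring of four reacting atoms at its saddle point, and each has two new bonds that run from one partner to the other. The differences in the drawings are many. The epoxide brings a ring of three atoms that opens, while the second reaction starts from two open chains. The first reaction breaks a carbon-carbon bond and a bond to hydrogen, and the second breaks a carbon-oxygen bond and turns a triple bond into a double bond. A peroxide link passes unchanged through the first reaction, and a vinyl double bond passes unchanged through the second.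

Side by side, one or more of the bonds that form or break in the first reaction end at a hydrogen atom, in the second reaction none does; both start from two molecules and end as one; the two are paired because their electronic barriers lie within 5.0 kcal/mol, their heavy atoms within three, they share no molecule and are not of one class. In electronic energy the second reaction's barrier is the higher by 4.4 kcal/mol, in free energy (low modes after Grimme, 1 M) by 7.4 kcal/mol: the gap has grown by 3.0 kcal/mol. Zero-point energy changes the first reaction's barrier less the second's by -2.3, the step to enthalpy by +0.1, the step to free energy by -1.0 and the last step by +0.2 kcal/mol; a plus raises the first reaction's barrier against the second's. No other step moves the gap as far as zero-point energy does; in 57 of every 100 pairs of this kind (a hydrogen at the changing bonds in one reaction alone; both from two molecules to one) chosen as this one is, computed alike, in which one step leads at all, the same step leads. With zero-point energy the first reaction's barrier changes by -3.0 and the second reaction's by -0.7 kcal/mol: the lower step is the first reaction's.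

Go back to the epoxide drawing: O12-H12, the bond that breaks on the peroxide side, sits at the outer end of the hydrogen peroxide chain, between the labelled oxygen and its hydrogen. The drawings show eight bonds to hydrogen at the start of the first reaction and nine at the start of the second. The first reaction has eight modes above 2,500 cm-1 in the two separate molecules and seven at the saddle point; the second has nine and nine; in both the first count equals the number of bonds to hydrogen atoms; O12-H12, the one bond to hydrogen that breaks in the first reaction, stands beside one such mode that is missing at its saddle point; the second reaction has no bond to hydrogen that breaks and keeps every such mode. Of the two zero-point steps the modes above 2,500 cm-1 give -5.3 in the first reaction and +0.1 kcal/mol in the second, the lower in the first reaction; all other modes together give +2.3 in the first and -0.8 kcal/mol in the second. In this pair, as in 67 of 100 of its kind, the lower zero-point step is that of the reaction with a hydrogen among the atoms whose bonds form or break; here every pair of the kind is counted, whichever step leads, and only the two zero-point steps are compared. Stretches of bonds to hydrogen make up the modes above 2,500 cm-1; the first reaction's saddle point has one such stretch fewer than the two separate molecules, that of the bond to hydrogen that breaks, and that stretch's zero-point energy comes off the barrier; of the gap of 5.4 kcal/mol that the modes above 2,500 cm-1 put between the two zero-point steps, all other modes together close 3.1 kcal/mol again.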